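`O=[C:1]([N:6]=[N+:7]=[N-:2])[CH2:4]CCc1ccccc1`

Which bonds have to be made and broken among C4, C1, N6 and N7 in `O=[C:1]([N:6]=[N+:7]=[N-:2])[CH2:4]CCc1ccccc1>>[N:2]#[N:7].O=[C:1]=[N:6][CH2:4]CCc1ccccc1`? The step drawn here, read from left to right, is a Curtius rearrangement.

How many bonds change? One bond forms, C4-N6, and two bonds break, C4-C1 and N6-N7. Two further bonds stay in place and change their order: C1-N6, a single bond on the left of the drawing, rises to a double bond, and N7-N2, a double bond on the left, rises to a triple bond.

What is the reactant? It is an acyl azide, a single open-chain molecule with a phenyl ring at one end and the azide group at the other. Its carbonyl carbon C1 bears three neighbours: the oxygen, the methylene carbon C4 and the nitrogen N6. The azide group is a chain of three nitrogens, N6, N7 and N2, with a formal positive charge on N7 and a formal negative charge on N2.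

What sits at the reacting atoms beyond these bonds? C4 carries two hydrogens and the rest of the chain: two further methylene groups, then the phenyl ring of six carbons. C1 and the three nitrogens carry nothing else. The phenyl ring and the two further methylene groups are drawn alike on both sides.

What stands on the right? Two molecules stand there, both free of formal charges: dinitrogen, made of N2 and N7, and an isocyanate with the phenyl-bearing chain. New in the isocyanate is N6 bearing C4 and doubly bonded to C1, while C1 now bears N6 and the oxygen alone.

Electronic energies in the gas phase, barriers from the reactant at its lowest located minimum; both levels on geometries from B3LYP-D3(BJ)/def2-SVP. At B3LYP/def2-SVP this step's barrier is 35.9 kcal/mol, at B3LYP-D3(BJ)/def2-SVP 36.3 kcal/mol: a move by +0.4 kcal/mol. Eight of ten of the 203 steps of its class computed alike show a move between -0.2 kcal/mol and +0.6 kcal/mol, with a median of +0.3 kcal/mol: this step lies inside that span. Between B3LYP/def2-SVP and B3LYP-D3(BJ)/def2-SVP the class's median move is small, +0.3 kcal/mol: on a next step of this class computed alike it is the allowance that counts: 0.5 kcal/mol around the barrier at B3LYP/def2-SVP with the median added, as in eight of ten or more of these steps. Tried on this step: 36.2 kcal/mol expected, 36.3 kcal/mol found at B3LYP-D3(BJ)/def2-SVP: off by 0.1 kcal/mol, inside the allowance. B3LYP-D3(BJ)/def2-SVP puts this step's barrier too high: on the same geometries ωB97M-V/def2-TZVP gives 28.0 kcal/mol.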